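Read the drawing first: `C[Si](C)(C)O[C:8]1=[C:2](C)[CH2:4][CH:9]=[CH:5][CH2:11]1>>C[Si](C)(C)O[c:8]1[c:2](C)[cH:4][cH:9][cH:5][cH:11]1.[H][H]`. The trimethylsiloxy group sits on C8 and the methyl group on C2, the two ends of one ring double bond. C4 stands next to C2 and carries H4; C11 stands next to C8 and carries H11. Both are ring methylene carbons, and the second ring double bond, C9-C5, lies between them. Neither group sits on a carbon that loses hydrogen. The step drawn here, read from left to right, is a loss of dihydrogen from a cyclohexa-1,4-diene to an arene. H11-C11 breaks, C4-H4 breaks and H11-H4 forms.

From these structures one would expect a single stage through one transition state, with no intermediate. The forecaster reasoned that six electrons would move in a cycle through the two carbon-hydrogen bonds and one of the two ring double bonds. The forecaster judged that the methyl and siloxy groups would leave the character of the step alone. It thought C4 and C11 nearly equivalent, so neither carbon-hydrogen bond should break clearly ahead of the other. The forecaster thought the drive toward the arene would pull the transition state toward the reactant side. It reasoned that stretching two carbon-hydrogen bonds that it took to be strong (probably a mistake, as these are doubly allylic and weak for their kind) would keep the saddle near the midpoint, so the transition state should be central. The forecaster reasoned that the hydrogens must approach each other across the ring while the carbon-hydrogen bonds were only partly broken, and it guessed its barrier from that.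

Now the path. Barriers are counted from the minimum at the reactant end of the path; unless something else is named they are given in electronic energy, in the gas phase, at B3LYP-D3(BJ)/def2-SVP. Bond orders are Wiberg bond orders in the IAO basis and charges are IAO charges. The bonds to watch are H11-H4, H11-C11 and C4-H4. At 25% of the stretch of the path in which the bonds change the electronic energy at B3LYP-D3(BJ)/def2-SVP in the gas phase is 44.3 kcal/mol above the minimum at the reactant end of the path, with H11-H4 at 1.20 Å (bond order 0.25), H11-C11 at 1.39 Å (0.63), C4-H4 at 1.39 Å (0.63).

Where does the transition state lie? The transition state lies at 35% of the stretch of the path in which the bonds change. The blind forecast that the transition state would be central holds: judged by how far the bond changes have come, the transition state is central. The climb to the transition state comes out as a barrier of 47.4 kcal/mol in electronic energy above the minimum at the reactant end of the path at B3LYP-D3(BJ)/def2-SVP in the gas phase. The same saddle carries a barrier of 51.1 kcal/mol in electronic energy above the minimum at the reactant end of the path at ωB97M-V/def2-TZVP//B3LYP-D3(BJ)/def2-SVP in the gas phase. On the height of the climb, the blind forecast of 43.0 kcal/mol for the barrier in electronic energy above the minimum at the reactant end of the path at B3LYP-D3(BJ)/def2-SVP in the gas phase lies 4.4 kcal/mol under the calculated value.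

Do C4-H4 and H11-C11 change together or one after the other? Along the path C4-H4 and H11-C11 change together. As for the sequence, the blind forecast that the two bonds would change together along the path is left without a verdict here. On the overall profile, the forecast that the path would run in one stage holds: the path has a single stage.

Beyond the saddle, look again at H11-H4, H11-C11 and C4-H4. At 95% of the stretch of the path in which the bonds change the electronic energy at B3LYP-D3(BJ)/def2-SVP in the gas phase is 22.5 kcal/mol above the minimum at the reactant end of the path, with H11-H4 at 0.77 Å (bond order 0.93), H11-C11 at 2.09 Å (0.05), C4-H4 at 2.10 Å (0.05). The point at 95% of that stretch is not the path's end: its energy stands 25.0 kcal/mol above the minimum at the product end of the path. The calculation gives a reaction energy in electronic energy between the minima at the two ends of the path at B3LYP-D3(BJ)/def2-SVP in the gas phase that comes to -2.5 kcal/mol.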